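Let us put the reaction on the board, starting with the methyl member: `C[N:8]=[N+:4]=[N-:7].COC(OC)/[CH:5]=[CH:2]/C>>COC(OC)[C@H:5]1[N:7]=[N:4][N:8](C)[C@@H:2]1C`. We read the alkene end by end. C2 carries a methyl group, and C5 carries the dimethoxymethyl group. Now the azide. N7 is the bare terminal nitrogen, N4 stands in the middle, and N8 at the other end carries the methyl group. Two bonds form in the same step, N8-C2 and N7-C5, and a ring of five atoms closes.

Our one change is on the azide: we replace it with `N#CC[N:8]=[N+:4]=[N-:7]`, which gives the cyanomethyl member. The alkene stays as it is. The new group sits directly on N8, an atom that takes on a new bond, and its cyano group stands one carbon out from that atom.

What should a change at N8 do? The forecaster judged the alkene a fairly neutral partner bearing only alkyl-type groups. It reasoned that donation from the alkene into the empty orbital of the azide would matter most. It thought that a methyl group would be a mild donor. It expected the cyano group to pull electron density out of the azide inductively. The forecaster concluded that the cyanomethyl azide would have the lower barrier by a definite gap.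

Unless the sentence names something else, read every energy as electronic energy at ωB97M-V/def2-TZVP on geometries from B3LYP-D3(BJ)/def2-SVP in the gas phase and every barrier as measured from the separated molecules. On the direction of the effect, the blind forecast that the cyanomethyl member would have the lower barrier holds: the barrier in electronic energy above the separated molecules at ωB97M-V/def2-TZVP//B3LYP-D3(BJ)/def2-SVP in the gas phase for the methyl member, 19.7 kcal/mol, is higher than that for the cyanomethyl member, 17.6 kcal/mol. The barrier in electronic energy above the separated molecules at ωB97M-V/def2-TZVP//B3LYP-D3(BJ)/def2-SVP in the gas phase of the methyl member lies 2.1 kcal/mol above that of the cyanomethyl member. The blind forecast of 1.5 kcal/mol for the gap by which the cyanomethyl member would lie below the other, both barriers taken in electronic energy above the separated molecules at ωB97M-V/def2-TZVP//B3LYP-D3(BJ)/def2-SVP in the gas phase, came out 0.6 kcal/mol too small, which counts as a hit.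

Now we go to the two transition states and take the bonds one at a time. We fix our terms here: by bond order is meant the Wiberg bond order in the IAO basis, by charge the IAO charge, at B3LYP-D3(BJ)/def2-SVP. The bond to ask about now is N8-C2, at the atom that carries the changed group. N8-C2 at the transition state of the cyanomethyl member, 2.21 Å, is longer than that bond at the transition state of the methyl member, 2.16 Å. Then we set the two new bonds side by side within each member. N8-C2 at the transition state of the methyl member, 2.16 Å, and N7-C5, 2.17 Å, are about the same. In the other member, N7-C5 at the transition state of the cyanomethyl member, 2.15 Å, is shorter than N8-C2, 2.21 Å.

We stay at the terminal nitrogen for the charge. The methyl member has -0.17 e on N7 at the transition state of the methyl member, and the cyanomethyl member has -0.15 e on N7 at the transition state of the cyanomethyl member. Setting the members side by side once more, the two members are about the same in the N7-C5 distance, the charge on N8, the charge on C2 and the charge on C5, all at the transition state.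

Where does each saddle point stand on the path? The transition state is early in both members. And where does the step end? The reaction energy in electronic energy between the separate, relaxed molecules of the two sides at ωB97M-V/def2-TZVP//B3LYP-D3(BJ)/def2-SVP in the gas phase for the methyl member, -35.1 kcal/mol, is higher than that for the cyanomethyl member, -36.7 kcal/mol. We finish with a second pair of barriers: the barrier in electronic energy above the separated molecules at B3LYP-D3(BJ)/def2-SVP in the gas phase for the cyanomethyl member, 11.2 kcal/mol, is lower than that for the methyl member, 13.3 kcal/mol.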